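Which groups sit on or next to the reacting atoms of `C/[N+:9]([CH2-:5])=[CH:4]\C#N.FC(F)(F)C(F)(F)[CH:2]=[CH2:8]>>C[N:9]1[CH2:5][C@@H:2](C(F)(F)C(F)(F)F)[CH2:8][C@H:4]1C#N`? The step drawn here, read from left to right, is a 1,3-dipolar cycloaddition of an azomethine ylide to an alkene.

In the ylide `[CH2-:5]/[N+:9](C)=[CH:4]/C#N`, N9 carries the formal positive charge and a methyl group. A double bond joins N9 to C4, and C4 bears one hydrogen and a cyano group. C5, the other carbon on N9, is a methylene end with the formal negative charge, and it bears two hydrogens. The three atoms C4, N9 and C5 thus form the reacting chain of this molecule, with the cyano group on one end and hydrogens alone on the other.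

What does the alkene bring? In `[CH2:8]=[CH:2]C(F)(F)C(F)(F)F`, a double bond joins C2 and C8. C8 is a terminal methylene with two hydrogens. C2 bears one hydrogen and a pentafluoroethyl group, whose carbon next to C2 holds two fluorines and whose outer carbon holds three.

Which atoms of the two molecules meet? Two bonds form in this step. C4-C8 joins the cyano-bearing carbon of the ylide to the methylene end of the alkene. C5-C2 joins the methylene end of the ylide to the carbon that bears the pentafluoroethyl group. C8-C2 drops to a single bond.

What is new in the product `C[N:9]1[CH2:5][C@@H:2](C(F)(F)C(F)(F)F)[CH2:8][C@H:4]1C#N`? A five-membered ring of N9, C5, C2, C8 and C4 closes through the two new bonds. N9 now has three single bonds, to its methyl group, C5 and C4, and neither N9 nor C5 has a formal charge. C4 and C2 are both drawn as stereocentres.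

What shape does the computed saddle point take? The transition state of this step is endo.

Geometries from B3LYP-D3(BJ)/def2-SVP; on them electronic energies in the gas phase, barriers from the complex of the two partners. The two molecules first bind to a complex that lies 2.3 kcal/mol below them at B3LYP/def2-SVP; from the separated molecules the saddle point stands at 1.1 kcal/mol: the barriers here count from the complex, where the climb starts. Keep basis-set superposition in mind: with a double-zeta basis, partners that sit close use each other's basis functions, so the complex and the saddle point both come out a few kcal/mol too low relative to the separated molecules.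

From B3LYP/def2-SVP to B3LYP-D3(BJ)/def2-SVP this step's barrier goes from 3.4 kcal/mol to 1.8 kcal/mol: by -1.6 kcal/mol. Eight of ten of the 308 steps of its class computed alike show a move between -3.2 kcal/mol and -1.3 kcal/mol, with a median of -2.1 kcal/mol: this step lies inside that span. The barrier at B3LYP/def2-SVP with the class's median added came within 1.1 kcal/mol of the barrier at B3LYP-D3(BJ)/def2-SVP in eight of ten or more of these steps: allow for as much on a next step of the class. For this step the sum is 1.3 kcal/mol and the barrier at B3LYP-D3(BJ)/def2-SVP 1.8 kcal/mol: 0.5 kcal/mol apart, within the allowance; without the median added the miss is 1.6 kcal/mol; this step is one of the 308 steps counted.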